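What becomes of each atom in `C/[N:8]=[N+:3](\C)[N-:2]C(=O)C(F)(F)F.C[C:7](CC#N)=[CH2:9]>>C[N:8]1[N:3](C)[N:2](C(=O)C(F)(F)F)[CH2:9][C@@:7]1(C)CC#N`, and which bonds are new on the product side?

Two bonds have to be made: N8-C7 forms and N2-C9 forms. On the drawing, N8-N3 drops to a single bond, and C7-C9 drops to a single bond. The step drawn here, read from left to right, is a 1,3-dipolar cycloaddition of an azimine to an alkene.

Take the left-hand molecule, `C/[N:8]=[N+:3](\C)[N-:2]C(=O)C(F)(F)F`. Its backbone is a chain of three nitrogens: N8, N3 and N2. N8 is the chain end joined to N3 by the double bond, and it carries a methyl group. N3, the middle atom, carries a second methyl group and the formal positive charge. N2, the other chain end, carries the formal negative charge and a trifluoroacetyl group. The carbonyl carbon of that group is bonded to N2, and the three fluorines are bonded to the carbon beyond it.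

The partner, `[CH2:9]=[C:7](C)CC#N`, is a nitrile with a terminal alkene. C9 is the methylene end of the double bond, with two hydrogens. C7, the other end, carries a methyl group and a cyanomethyl group, a methylene linked to the cyano group.

On the product side stands one neutral molecule, `C[N:3]1[N:2](C(=O)C(F)(F)F)[CH2:9][C@@:7](C)(CC#N)[N:8]1C`, with a ring of five atoms: three nitrogens and two carbons. The ring runs N8, N3, N2, C9, C7 and back to N8. The formal charges on N3 and N2 are gone, and C7 is a stereocentre, drawn with one configuration.

The two levels differ in how the energy is computed, not in the structures: the geometries are those of B3LYP-D3(BJ)/def2-SVP; electronic energies in the gas phase are used throughout; a reaction energy is the difference between the separate, relaxed molecules of the two sides.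

The reaction energy of this step is -41.8 kcal/mol at B3LYP-D3(BJ)/def2-SVP, -30.4 kcal/mol at B3LYP-D3(BJ)/def2-TZVP, a shift of +11.4 kcal/mol.

Among the 232 steps counted for this class, the median shift is +10.0 kcal/mol and eight of ten fall between +8.5 kcal/mol and +11.5 kcal/mol; this step, one of those counted, lies inside that span.

With a further step of this class in hand, the class's rule gives that step's reaction energy at B3LYP-D3(BJ)/def2-TZVP as the one at B3LYP-D3(BJ)/def2-SVP plus 10.0 kcal/mol, give or take 1.5 kcal/mol, as far as that span reaches from the median; the margin is on the shift between the two levels alone, not on how accurate either level is.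

This step by the rule: -41.8 kcal/mol plus 10.0 kcal/mol comes to -31.8 kcal/mol; at B3LYP-D3(BJ)/def2-TZVP the calculation gives -30.4 kcal/mol; the difference, 1.4 kcal/mol, is inside the margin. B3LYP-D3(BJ)/def2-TZVP puts this step's reaction energy too high: on the same geometries ωB97M-V/def2-TZVP gives -42.0 kcal/mol.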